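In `n12[c:3]([O-:5])nncc1c(nc2-c1ccccc1)C.[Br:6][CH2:8]C=C>>n1[c:3](n2c(c(nc2-c2ccccc2)C)cn1)[O:5][CH2:8]C=C.[Br-:6]`, O5 carries the negative charge of the substrate and is bonded to C3, which has two ring nitrogens as neighbours, one of them the bridgehead nitrogen. The substrate consists of a five-membered and a six-membered ring that share this bridgehead nitrogen, and the five-membered ring bears a phenyl group and a methyl group. In the allyl bromide, C8 is a methylene carbon bonded to Br6 and to the vinyl group. Between the two sides of the reaction, the new bond O5-C8 forms and C8-Br6 breaks. The step is an SN2 attack on an alkyl halide by an aryloxide. How high is the barrier of this step, and how does its value depend on the kind of energy and on the zero of the count? To fix the terms, the measure is gas-phase electronic energy, from the separate molecules, save where noted. The energies and coordinates rest on OrbMol v2, a neural network potential. The calculation gives this step a barrier of 6.0 kcal/mol above the separate molecules, in electronic energy. The next question concerns the kind of energy. In the treatment of low modes after Grimme, the entropy of each vibration lies between that of a harmonic oscillator and that of a free rotor, the softer the vibration the closer to the rotor, while zero-point energy and enthalpy stay harmonic. In free energy (low modes treated after Grimme, 298 K, 1 atm), the barrier from the separate molecules lies 13.5 kcal/mol above its value in electronic energy. The saddle point of this step then has a barrier of 19.5 kcal/mol above the separated molecules, in free energy. What changes with the zero of the count? These two partners offer a second zero, and the same saddle point has a barrier of 18.9 kcal/mol above the complex of the two partners, in electronic energy. From the two partners' complex the electronic barrier is 12.9 kcal/mol higher than from the isolated molecules. The counterpart of that figure is a barrier of 19.2 kcal/mol above the complex of both partners, in free energy. The barrier belongs to a single starting conformer. The potential was built to copy ωB97M-V with def2-TZVPD.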